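`O=[C:8]=[CH:7]Cl.COC(=O)OC[CH:2]=[O:3]>>COC(=O)OC[C@H:2]1[C@H:7](Cl)[C:8](=O)[O:3]1`

`O=[C:8]=[CH:7]Cl.COCC[CH:2]=[O:3]>>COCC[C@@H:2]1[C@@H:7](Cl)[C:8](=O)[O:3]1`

Read from left to right, both reactions drawn here are of one class: each is a [2+2] cycloaddition of a ketene with a carbonyl compound to a beta-lactone.

The single change between the two sits on the aldehyde's side chain: the methoxycarbonyloxy member carries a methoxycarbonyloxy group where the methoxymethyl member carries a methoxymethyl group. The ketene partner is the same in both, chloroketene: C7 holds the chlorine and a hydrogen, and C8 is the central carbon, double-bonded to C7 and to its own oxygen. The other partner is an aldehyde in each case, with C2 double-bonded to O3 and bearing a hydrogen and a methylene carbon. The changed group is attached to that methylene, the carbon next to C2, and none of the group's own atoms gains or loses a bond. In the methoxycarbonyloxy member the methylene is bound to an oxygen of a carbonate that ends in a methoxy group; in the methoxymethyl member it is bound to a second methylene bearing a methoxy oxygen. In both members two bonds form, C7-C2 and C8-O3. C7-C8 drops to a single bond, and so does C2-O3. The products are beta-lactones, each with a four-membered ring. Chlorine stays on C7, the oxygen of C8 becomes the lactone carbonyl oxygen, and C2 keeps the side chain.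

The numbers compared are electronic energies at B3LYP-D3(BJ)/def2-SVP; both media are asked on one set of geometries, optimised in the gas phase; both members' barriers are counted from the separated molecules; gaps of 1.0 kcal/mol or less are left uncalled.

The barriers in the gas phase are 11.8 kcal/mol for the methoxycarbonyloxy member and 9.2 kcal/mol for the methoxymethyl member; between the two lies a gap of 2.6 kcal/mol, the methoxymethyl member being the lower.

For the methoxycarbonyloxy member the barrier in a conductor-like polarizable continuum model of acetonitrile is 14.6 kcal/mol, for the methoxymethyl member it is 8.6 kcal/mol, a gap of 6.0 kcal/mol with the methoxymethyl member as the lower.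

Going from the gas phase to the conductor-like model of acetonitrile, the barrier of the methoxycarbonyloxy member moves by +2.8 kcal/mol, that of the methoxymethyl member by -0.6 kcal/mol; taken as the methoxymethyl member's barrier less the methoxycarbonyloxy member's, the gap is -2.6 kcal/mol in the gas phase and -6.0 kcal/mol in the conductor-like model of acetonitrile, a move of 3.4 kcal/mol.

Over 455 counted pairs, made of 355 reactions of this class, a single barrier moves by a median of 0.9 kcal/mol, the gap of a pair by a median of 0.7 kcal/mol, signs left aside; eight of ten gaps keep within 1.5 kcal/mol; the order that is called in the gas phase, in 332 pairs, stands in the conductor-like model of acetonitrile in 306, is turned round in 5 and is too close to call in 21; this pair is among those counted.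

Where a further pair of the class comes in, take the gap in the gas phase as the estimate of the gap in the conductor-like model of acetonitrile, usually to within 1.5 kcal/mol; the barriers themselves move somewhat further: 0.9 kcal/mol in the median against 0.7 kcal/mol, less than twice as far; these numbers leave aside how near the continuum model comes to the truth.

The gap of this pair moves by 3.4 kcal/mol, which lies beyond the 1.5 kcal/mol of eight in ten; the methoxymethyl member has the lower barrier in the gas phase and in the conductor-like model of acetonitrile alike: the order holds.

How often such an estimate holds was counted on some computed cases of the class; for further cases it may hold less often.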